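Two bonds have to be made in `C/[N+:1]([O-:8])=[CH:5]/C1CC1.c1cc(C[C:3]#[CH:4])co1>>C[N:1]1[O:8][C:3](Cc2ccoc2)=[CH:4][C@@H:5]1C1CC1`: C5-C4 forms and O8-C3 forms. No drawn bond breaks outright. C5-N1 drops to a single bond, and C4-C3, drawn triple on the left, stands as a double bond on the right. The step drawn here, read from left to right, is a 1,3-dipolar cycloaddition of a nitrone to an alkyne.

What do the drawings settle? The connectivity. C5 carries the cyclopropyl ring and a hydrogen, N1 carries the methyl group, C3 carries the methylene link to the furan ring, and C4 carries a hydrogen. The product holds a five-membered ring made of N1, O8, C3, C4 and C5. The energy stays open. How high is the saddle point between these two sides, and what energy separates the sides themselves? A sceptic adds a question about the method: how far does each answer depend on the level of theory?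

To ask that, one has to know what was done. The saddle point, where the reacting atoms form a ring of five atoms, and the minima on both sides were optimised at B3LYP-D3(BJ)/def2-SVP. Every other level named below is a single point on those geometries. Unless the sentence names something else, read every energy as electronic energy at B3LYP-D3(BJ)/def2-SVP in the gas phase and every barrier as measured from the separated molecules.

The starting figure is a 7.8 kcal/mol barrier at B3LYP-D3(BJ)/def2-SVP in the gas phase, in electronic energy, above the separated molecules. The two sides are separated by a reaction energy of -52.0 kcal/mol at B3LYP-D3(BJ)/def2-SVP in the gas phase, in electronic energy, between the separate, relaxed molecules of the two sides.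

What does a second level make of these structures? The next one to check is ωB97X-D/6-311+G(d,p), and it yields a 13.9 kcal/mol barrier at ωB97X-D/6-311+G(d,p)//B3LYP-D3(BJ)/def2-SVP in the gas phase, in electronic energy, above the separated molecules. In electronic energy in the gas phase, the change from B3LYP-D3(BJ)/def2-SVP to ωB97X-D/6-311+G(d,p)//B3LYP-D3(BJ)/def2-SVP raises the barrier, counted from the separated molecules, by 6.1 kcal/mol. For the two sides, the calculation returns a reaction energy of -50.5 kcal/mol at ωB97X-D/6-311+G(d,p)//B3LYP-D3(BJ)/def2-SVP in the gas phase, in electronic energy, between the separate, relaxed molecules of the two sides.

One level remains. What barrier does it give? The answer is a 15.5 kcal/mol barrier at ωB97X-D/def2-TZVP//B3LYP-D3(BJ)/def2-SVP in the gas phase, in electronic energy, above the separated molecules. In electronic energy in the gas phase, the change from B3LYP-D3(BJ)/def2-SVP to ωB97X-D/def2-TZVP//B3LYP-D3(BJ)/def2-SVP raises the barrier, counted from the separated molecules, by 7.7 kcal/mol. The last thing to know is the energy between the two sides, and here they stand at a reaction energy of -49.8 kcal/mol at ωB97X-D/def2-TZVP//B3LYP-D3(BJ)/def2-SVP in the gas phase, in electronic energy, between the separate, relaxed molecules of the two sides.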